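`C[S@:4](=[O:7])[CH2:8][CH2:2]C1CC1>>C[S:4][OH:7].C1CC1[CH:2]=[CH2:8]`

`COc1ccccc1[CH2:2][CH2:8][S@@:4](C)=[O:7]>>COc1ccccc1[CH:2]=[CH2:8].C[S:4][OH:7]`

Each of the two reactions drawn here, read from left to right, is a sulfoxide syn elimination.

Both reactions share one reacting core: a sulfoxide whose sulfur S4 carries a methyl group, the oxygen O7 and the methylene carbon C8, with C8 joined to C2, which carries H2. In the cyclopropyl member and the 2-methoxyphenyl member alike, H2 passes from carbon to oxygen: the H2-O7 bond forms and the H2-C2 bond breaks. In the same step the C8-S4 bond breaks, S4-O7 drops to a single bond, and C2-C8 rises to a double bond. The one group that is changed stands directly on C2, the atom that H2 leaves. In the cyclopropyl member this group is a three-membered carbon ring, bound to C2 through one of its ring carbons. In the 2-methoxyphenyl member it is a benzene ring bound to C2, with a methoxy group on the ring carbon next to the point of attachment. In both reactions S4 departs with its methyl group, O7 and H2 as methanesulfenic acid. The other product is the alkene that keeps the changed group on C2: vinylcyclopropane from the cyclopropyl member and a methoxy-substituted styrene from the 2-methoxyphenyl member.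

Two barriers that lie 1.0 kcal/mol or less apart count as too close to call; the kind of energy and the medium stay the same throughout: electronic energy, in the gas phase; the two barriers have the same kind of zero: the reactant at its lowest located minimum; the geometries come from B3LYP-D3(BJ)/def2-SVP for both levels.

At B3LYP-D3(BJ)/def2-SVP, the cyclopropyl member has a barrier of 24.8 kcal/mol and the 2-methoxyphenyl member one of 25.2 kcal/mol, a gap of 0.4 kcal/mol: too close to call.

The barriers at B3LYP-D3(BJ)/def2-TZVP are 32.6 kcal/mol for the cyclopropyl member and 31.5 kcal/mol for the 2-methoxyphenyl member, a gap of 1.1 kcal/mol with the 2-methoxyphenyl member as the lower.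

The change from B3LYP-D3(BJ)/def2-SVP to B3LYP-D3(BJ)/def2-TZVP moves the cyclopropyl member's barrier by +7.8 kcal/mol and the 2-methoxyphenyl member's by +6.3 kcal/mol: the gap (the 2-methoxyphenyl member's barrier less the cyclopropyl member's) goes from +0.4 kcal/mol to -1.1 kcal/mol and so moves by 1.5 kcal/mol.

With 74 pairs of 69 reactions of this class counted, the sizes of the moves have these medians: 6.2 kcal/mol for a barrier, 0.7 kcal/mol for a gap; for eight of ten gaps the move is 1.5 kcal/mol or less; of the 59 pairs whose gap is called at B3LYP-D3(BJ)/def2-SVP, the order at B3LYP-D3(BJ)/def2-TZVP is the same in 54, the reverse in none and too close to call in 5; this pair is among those counted.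

For a further pair of this class, the gap at B3LYP-D3(BJ)/def2-TZVP is usually found within 1.5 kcal/mol of the gap at B3LYP-D3(BJ)/def2-SVP; against a gap's 0.7 kcal/mol, a barrier's own median move is 6.2 kcal/mol: twice as much or more; none of these numbers says how accurate either level is.

Worked on this pair: a move of 1.5 kcal/mol, within the allowance of 1.5 kcal/mol; the order of the two is too close to call at B3LYP-D3(BJ)/def2-SVP and called at B3LYP-D3(BJ)/def2-TZVP, with the 2-methoxyphenyl member the lower.

How often such an estimate holds was counted on some computed cases of the class; for further cases it may hold less often.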